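The cyanomethyl member is drawn as `C=C[C:7](C(=O)OC)=[N+:8]=[N-:2].N#CC[C:9]#[CH:6]>>C=C[C@:7]1(C(=O)OC)[N:8]=[N:2][C:9](CC#N)=[CH:6]1`, the difluoromethyl member as `C=C[C:7](C(=O)OC)=[N+:8]=[N-:2].FC(F)[C:9]#[CH:6]>>C=C[C@:7]1(C(=O)OC)[N:8]=[N:2][C:9](C(F)F)=[CH:6]1`. The two reactions drawn here belong to one class: read from left to right, each is a 1,3-dipolar cycloaddition of a diazo compound to an alkyne.

What stays the same in both reactions is the diazo compound `C=C[C:7](=[N+:8]=[N-:2])C(=O)OC`: C7 carries an ester group and a vinyl group and is doubly bonded to N8, N8 is doubly bonded to the terminal N2, and the drawing places a positive formal charge on N8 and a negative one on N2. Its partner in each case is a terminal alkyne, with a hydrogen on C6 and the triple bond C6-C9. Two bonds form in both members: C7-C6 and N2-C9. No bond breaks outright; C7-N8 drops to a single bond, and C6-C9 becomes a double bond. The one group that is changed sits on C9: the cyanomethyl member has there a methylene carrying a cyano group, the difluoromethyl member a carbon carrying two fluorines and one hydrogen. C9 is itself a reacting atom, the alkyne carbon that takes the new bond to N2, and the changed group stands directly on it. Each product is a five-membered ring of C7, N8, N2, C9 and C6, free of formal charges, with a double bond between N8 and N2. Its C7 is a saturated ring carbon that keeps the ester and vinyl groups.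

One set of geometries, from the gas phase, serves both media; which barrier is the lower is said only for gaps over 1.0 kcal/mol; the kind of energy and the level stay the same throughout: electronic energy, at B3LYP-D3(BJ)/def2-SVP; both members' barriers are counted from the separated molecules. In the gas phase the calculation gives 14.4 kcal/mol for the cyanomethyl member and 13.4 kcal/mol for the difluoromethyl member; at 1.0 kcal/mol apart the two are too close to call. The cyanomethyl member comes to a barrier of 16.4 kcal/mol in a conductor-like polarizable continuum model of acetonitrile, the difluoromethyl member to one of 14.8 kcal/mol: the difluoromethyl member has the lower one, by 1.6 kcal/mol. The cyanomethyl member's barrier moves by +2.0 kcal/mol from the gas phase to the conductor-like model of acetonitrile, the difluoromethyl member's by +1.4 kcal/mol; the difluoromethyl member's barrier less the cyanomethyl member's makes a gap of -1.0 kcal/mol before the change and of -1.6 kcal/mol after, a move of 0.6 kcal/mol. Among 326 counted pairs that 312 reactions of the class form, the median size of a barrier's move is 1.5 kcal/mol, that of a gap's move 0.6 kcal/mol; 1.4 kcal/mol or less holds for eight of ten gaps; of the 225 pairs whose gap is called in the gas phase, the order is kept in the conductor-like model of acetonitrile by 203, turned round by 1 and too close to call for 21; the count holds this pair too. If a further pair of this class is in question, what the gap is in the gas phase serves as the estimate in the conductor-like model of acetonitrile, and 1.4 kcal/mol is what eight of ten keep within; the barriers themselves move at least twice as far: 1.5 kcal/mol in the median against 0.6 kcal/mol; the 1.4 kcal/mol comes from the spread of the gaps' moves and holds nothing of the error of the continuum model. With 0.6 kcal/mol, the move of this pair's gap lies within the 1.4 kcal/mol that eight of ten keep; the order of the two is too close to call in the gas phase and called in the conductor-like model of acetonitrile, with the difluoromethyl member the lower.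

How often such an estimate holds was counted on some computed cases of the class; for further cases it may hold less often.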